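The question is how high the barrier of this step stands, how long its two changing bonds are at the transition state, and where on the path that transition state lies. The forecaster could see the structures, the bonds that change, the level and the medium, and it could see no number of the calculation.

The step as drawn is `c1cc(-c2c[cH:7][cH:6][cH:9][c:4]2[O:1][CH2:8][CH:5]=[CH2:2])co1>>C1=C(c2ccoc2)[C:4](=[O:1])[C@H:9]([CH2:2][CH:5]=[CH2:8])[CH:6]=[CH:7]1`. As drawn, from left to right, this step is a Claisen-type [3,3]-sigmatropic rearrangement of an allyl vinyl or allyl aryl ether, sulfide or amine. The reactant is a benzene ring that carries the ether oxygen O1 on C4 and a furan ring on the other carbon next to C4. C9 is the ring carbon on the opposite side of C4, and it bears a hydrogen. The allyl chain runs from O1 through C8 and C5 to the end carbon C2. O1-C8 breaks and C9-C2 forms. C4-O1 rises to a double bond, C8-C5 rises to a double bond, and C5-C2 drops to a single bond. Inside the ring, C9-C4 and C9-C6 drop to single bonds and C6-C7 rises to a double bond. The product is a cyclohexadienone with its carbonyl at C4 and the allyl chain on C9.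

The forecaster reasoned that the step should cost energy because C9 would turn tetrahedral and the ring would end as a cyclohexadienone. The forecaster expected the furan ring to take no direct part. Its conjugation with the carbonyl forming at C4 should ease the barrier. The forecaster reasoned that a chain free of polarizing substituents should give a fairly synchronous transition state. The carbon-oxygen bond should be stretched well beyond a single bond without being cleaved, and the forming carbon-carbon bond should be long. The forecaster thought the cost of the ring change would push the transition state toward product, but it reasoned that the concerted path would keep it near the middle. The forecaster concluded that the transition state would be central. The forecaster guessed one figure for the barrier and one length each for C9-C2 and O1-C8.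

Now the saddle point. In the calculation it carries a single imaginary frequency of 350i cm-1. O1, C4, C9, C2, C5 and C8 form its ring of six atoms, in a chair. The bond that forms is the next question. The optimised structure has C9-C2 at 2.25 Å at the transition state. The forecast of 2.25 Å for C9-C2 was exactly right, which counts as a hit. The finished bond stands at C9-C2 at 1.57 Å at the product end of the path. The bond that breaks begins with O1-C8 at 1.44 Å at the reactant end of the path and reaches O1-C8 at 2.16 Å at the transition state. The forecast of 1.95 Å for O1-C8 was 0.21 Å too short.

Charges are IAO charges and bond orders are Wiberg bond orders in the IAO basis, at B3LYP-D3(BJ)/def2-SVP. The two bonds of the drawing appear as C9-C2 with a bond order of 0.34 at the transition state and O1-C8 with a bond order of 0.28. C9-C2 has covered 36% of the way to its product bond order, and O1-C8 has covered 70% of the way to its product bond order. By this measure the transition state is less synchronous than the forecaster expected. The two forming and breaking bonds have made 53% of their change in bond order on average. The blind forecast that the transition state would be central holds: this is a central transition state. At the transition state, C9-C2 is less advanced than O1-C8, and along the path C9-C2 lags behind O1-C8. Along the path the bonds change in one stage. In the imaginary mode the picture is this balance: of the stretching of the two forming and breaking bonds in the imaginary mode, C9-C2 makes up 51%.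

The remaining bonds of the ring of six atoms come out as C4-O1 with a bond order of 1.45 at the transition state and C9-C4 with a bond order of 1.19, with C8-C5 with a bond order of 1.51 and C5-C2 with a bond order of 1.44 in the allyl part. The two bonds outside that ring stand at C9-C6 with a bond order of 1.28 and C6-C7 with a bond order of 1.55. Charges at the two ends of the breaking bond come next. At O1 the calculation places -0.38 e on O1 at the reactant end of the path and -0.46 e on O1 at the transition state. At C8 the same comparison gives -0.04 e on C8 at the reactant end of the path and -0.15 e on C8 at the transition state.

What remains is the energy of the step. Unless something else is named, barriers are counted from the minimum at the reactant end of the path and given in electronic energy, in the gas phase, at ωB97X-D/def2-TZVP//B3LYP-D3(BJ)/def2-SVP. Between the two ends the calculation gives a reaction energy of 7.1 kcal/mol between the minima at the two ends of the path, in electronic energy at ωB97X-D/def2-TZVP//B3LYP-D3(BJ)/def2-SVP in the gas phase. For the climb to the saddle point it gives a barrier of 36.1 kcal/mol above the minimum at the reactant end of the path, in electronic energy at ωB97X-D/def2-TZVP//B3LYP-D3(BJ)/def2-SVP in the gas phase. The blind forecast of 33.0 kcal/mol for the barrier in electronic energy above the minimum at the reactant end of the path at ωB97X-D/def2-TZVP//B3LYP-D3(BJ)/def2-SVP in the gas phase was 3.1 kcal/mol too low.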